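`C=C/[CH:2]=[N+:5](\C)[CH2-:1].C[C:4]#[C:9]CO`

Both reactions start from the same molecule, `C=C/[CH:2]=[N+:5](\C)[CH2-:1]`, in which N5 is joined to the methylene end C1 and to C2, the carbon that bears the vinyl group. In both, this molecule meets an alkyne with a methyl group on C4, and the same two bonds form, C1-C4 and C2-C9. They close a five-membered ring through C1, N5, C2, C9 and C4.

Only the group on C9 differs. It is hydroxymethyl in `C=C/[CH:2]=[N+:5](\C)[CH2-:1].C[C:4]#[C:9]CO>>C=C[C@@H:2]1[N:5](C)[CH2:1][C:4](C)=[C:9]1CO` and trifluoromethyl in `C=C/[CH:2]=[N+:5](\C)[CH2-:1].C[C:4]#[C:9]C(F)(F)F>>C=C[C@H:2]1[N:5](C)[CH2:1][C:4](C)=[C:9]1C(F)(F)F`. The varied group stands directly on a reacting atom: C9 takes a new bond in the step.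

What does this one group do to the barrier? Here the level is ωB97M-V/def2-TZVP//B3LYP-D3(BJ)/def2-SVP in the gas phase, energies are told in electronic energy and a barrier is measured from the separated molecules, save where something else is named. For this pair, from the trifluoromethyl member to the hydroxymethyl member the barrier in electronic energy above the separated molecules at ωB97M-V/def2-TZVP//B3LYP-D3(BJ)/def2-SVP in the gas phase goes up by 3.5 kcal/mol, from -2.7 kcal/mol to 0.8 kcal/mol.

How far has the bond at the changed carbon come at each transition state? Bond orders are Wiberg bond orders in the IAO basis, at B3LYP-D3(BJ)/def2-SVP. In the calculation, C2-C9 has made 12% of its change in bond order at the transition state of the trifluoromethyl member, and C2-C9 has made 17% of its change in bond order at the transition state of the hydroxymethyl member.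

What of the new bond at the other end of the alkyne, on the carbon with the methyl group? The share of its change in bond order that C1-C4 has made at the transition state of the hydroxymethyl member, 24%, is larger than that at the transition state of the trifluoromethyl member, 16%. Set against each other in one member, C1-C4 and C2-C9 are about equally far along at the transition state of the trifluoromethyl member.

Where does each transition state stand with both bonds counted? The mean share of their change in bond order that the two forming bonds have made at the transition state of the trifluoromethyl member, 14%, is smaller than that at the transition state of the hydroxymethyl member, 20%, and the transition state is early in both members.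

How evenly do the two bonds change? The synchronicity at the transition state of the trifluoromethyl member, 0.85, and that at the transition state of the hydroxymethyl member, 0.83, are about the same.

Where does the step end? Each member arrives at a ring with a carbon-carbon double bond between C4 and C9 and a single bond in place of the C2-N5 double bond, with the varied group still on C9. The reaction energy in electronic energy between the separate, relaxed molecules of the two sides at ωB97M-V/def2-TZVP//B3LYP-D3(BJ)/def2-SVP in the gas phase for the trifluoromethyl member, -87.2 kcal/mol, is lower than that for the hydroxymethyl member, -83.6 kcal/mol.

One question remains: how far does the gap between the barriers hang on the method? The barrier in electronic energy above the separated molecules at B3LYP-D3(BJ)/def2-SVP in the gas phase for the trifluoromethyl member, -4.9 kcal/mol, is lower than that for the hydroxymethyl member, -1.2 kcal/mol.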